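`C[C:1](=[O:2])[C:6](c1ncco1)=[C:3]=[O:5].C1C[C:8](=[O:10])C1>>C[C:1]1=[C:6](c2ncco2)[C:3](=[O:5])[O:10][C:8]2(CCC2)[O:2]1`

`C[C:1](=[O:2])[C:6](c1ccncc1)=[C:3]=[O:5].C1C[C:8](=[O:10])C1>>C[C:1]1=[C:6](c2ccncc2)[C:3](=[O:5])[O:10][C:8]2(CCC2)[O:2]1`

One class holds both reactions shown: taken from left to right as drawn, either one is a [4+2] cycloaddition of an alpha-oxoketene with a carbonyl compound to a 1,3-dioxin-4-one.

In both the oxazol-2-yl member and the 4-pyridyl member, one molecule on the left-hand side is cyclobutanone, with C8 as its carbonyl carbon and O10 as its carbonyl oxygen. The other molecule on that side is an alpha-oxoketene. Its C1 bears a methyl group and is double-bonded to O2, a single bond joins C1 to C6, and C6, C3 and O5 form the cumulated ketene chain. The right-hand side of each reaction is a single molecule, a spiro compound: a six-membered ring of O2, C1, C6, C3, O10 and C8 shares C8 with the four-membered ring of the cyclobutanone.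

The right-hand side has two bonds that the left-hand side lacks: O2-C8 and C3-O10 form. C1-C6 rises to a double bond, while O2-C1, C6-C3 and C8-O10 each drop to a single bond. No pair of atoms bonded on the left-hand side is left unbonded on the right-hand side.

The one group that is changed is the ring on C6: an oxazol-2-yl group in the oxazol-2-yl member, a 4-pyridyl group in the 4-pyridyl member. On the left-hand side it stands on C6, between C1 and C3 of the chain. On the right-hand side it stands on C6 as a substituent of the six-membered ring, next to C1 and C3. In both reactions, then, the group sits directly on an atom whose bonds change.

Only the level changes; the reaction energies stay electronic and in the gas phase; structures are not part of the comparison: reactants and products are those optimised at B3LYP-D3(BJ)/def2-SVP for both levels; a difference of 1.0 kcal/mol or less is too close to call; above that, the lower reaction energy is the more negative or less positive one; right-hand side less left-hand side, taken between the separate, relaxed molecules of the two sides: that is either member's reaction energy.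

The oxazol-2-yl member has a reaction energy of -30.8 kcal/mol at B3LYP-D3(BJ)/def2-SVP, the 4-pyridyl member one of -31.7 kcal/mol: too close to call, the difference being 0.9 kcal/mol.

The reaction energies at B3LYP-D3(BJ)/def2-TZVP are -22.6 kcal/mol (the oxazol-2-yl member) and -23.8 kcal/mol (the 4-pyridyl member): a difference of 1.2 kcal/mol, and the 4-pyridyl member lies lower.

The 4-pyridyl member's reaction energy less the oxazol-2-yl member's equals the energy of an exchange on paper, in which the 4-pyridyl member's reaction runs forwards and the oxazol-2-yl member's backwards.

The shifts from B3LYP-D3(BJ)/def2-SVP to B3LYP-D3(BJ)/def2-TZVP are +8.2 kcal/mol (the oxazol-2-yl member) and +7.9 kcal/mol (the 4-pyridyl member); the difference was -0.9 kcal/mol and becomes -1.2 kcal/mol: a change of 0.3 kcal/mol.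

Within the class (824 counted pairs from 468 reactions), the median sizes are 7.5 kcal/mol for the shift of a reaction energy and 0.5 kcal/mol for the change of a difference; in eight pairs out of ten the change stays at 1.0 kcal/mol or less; a lower member can be named at B3LYP-D3(BJ)/def2-SVP in 551 pairs: at B3LYP-D3(BJ)/def2-TZVP the same member is lower in 502, the other in none, and the call is too close in 49; the pairs counted for the class include this pair.

If a further pair from the class is to be judged, the difference at B3LYP-D3(BJ)/def2-SVP is kept as the estimate at B3LYP-D3(BJ)/def2-TZVP, with 1.0 kcal/mol either way covering eight cases out of ten; the lower member stays the lower in 502 of 551 pairs that can be ranked; one reaction energy alone shifts by 7.5 kcal/mol in the median, at least double the 0.5 kcal/mol of a difference; the accuracy of either level is not what these counts test.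

In this pair the difference changes by 0.3 kcal/mol, within the rule's 1.0 kcal/mol; and a ranking is possible at B3LYP-D3(BJ)/def2-TZVP (the 4-pyridyl member lower) but not at B3LYP-D3(BJ)/def2-SVP.

How often such an estimate holds was counted on some computed cases of the class; for further cases it may hold less often.

B3LYP-D3(BJ)/def2-TZVP puts the reaction energies too high: on the same geometries ωB97M-V/def2-TZVP gives -28.9 kcal/mol for the oxazol-2-yl member and -31.3 kcal/mol for the 4-pyridyl member.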